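How high is the climb between this aryl radical and its new ring? We put the step on the board: `[c:6]1c(C2=C(O[C@H]3O[C@H](CO)[C@H]([C@@H]([C@@H]3O)O)O)Cc3c(cc(O)cc3O2)O)cc(c(O)c1OC[CH:4]=[CH2:7])O>>C1(=C(O[C@H]2O[C@H](CO)[C@H]([C@@H]([C@@H]2O)O)O)Cc2c(cc(cc2O)O)O1)c1cc(O)c(c2OC[CH:4][CH2:7][c:6]12)O`. In kind, the step is an attack of an aryl radical on an allyl group that makes a six-membered ring.

We read the left side together. C6 is the drawn radical centre, a ring carbon of the aryl group. One neighbour of C6 carries the allyloxy group: an oxygen, a methylene, then C4, double-bonded to the terminal methylene carbon C7. The other neighbour of C6 carries the oxygen-containing ring that bears the sugar. Now the right side. One new bond appears: C7-C6 forms. C7-C4 becomes single, and the product is drawn with its radical centre on C4.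

That gives us two questions for the transition state. How far apart are C7 and C6 there? And how long is C7-C4 in that same structure? The optimised transition state has C7-C6 of length 2.37 Å at the saddle, alongside C7-C4 at 1.34 Å in the transition state. We set the neighbouring structures beside it. The reactant has C7-C4 at 1.32 Å at the path's reactant end. The product has C7-C6 measuring 1.51 Å at the product end of the path, alongside C7-C4 at 1.48 Å at the path's product end.

Now we turn to energies, and for these we fix the setting: gas-phase electronic energy, with barriers measured from the minimum on the reactant side. OrbMol v2 (a neural network potential) provided both geometries and energies. The climb we asked about comes out as a barrier of 7.3 kcal/mol. And where does the step finish? The step as drawn has a -40.3 kcal/mol reaction energy, from start to end of the path. The barrier rests on a single starting conformer. The potential approximates ωB97M-V with def2-TZVPD.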